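How high is the barrier of this step, and what does its transition state look like?

Begin with what the forecaster could see, and what not. It had the structures, the bonds that change, the level, the medium and the question, and it had no number from the calculation. So put yourself in its place and look at the reaction as drawn: `CS[C:6](=[S:8])[O:7][C:9]1([CH3:2])CCCC1>>CS[C:6]([SH:8])=[O:7].C1CC[C:9](=[CH2:2])C1`.

As drawn, from left to right, this step is a Chugaev elimination.

Read the left side atom by atom. C9 belongs to a five-membered carbon ring. C9 also bears O7 and a methyl group, whose carbon is C2, and H2 is one of the hydrogens of that methyl group. O7 joins C6, and C6 carries a double bond to S8 and a methylthio group. Now read across the arrow. One bond forms and two break: H2-S8 forms, H2-C2 breaks and C9-O7 breaks. On the right, C6-S8 drops to a single bond, O7-C6 rises to a double bond, and C2-C9 rises to a double bond outside the ring.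

From these structures the forecaster built its picture. The forecaster reasoned that O7 would leave C9 while S8 took H2 from C2, in a cyclic transition state of six atoms. It reasoned that the carbon-oxygen bond would lengthen ahead of the hydrogen transfer, because a tertiary C9 could carry developing positive charge. The forecaster thought that this tertiary centre should lower the barrier relative to a primary or secondary substrate. It also judged that the methylthio group on C6 would make S8 more willing to receive H2. The forecaster argued that the new carbonyl-type bond at C6 would repay much of the cost of the two bonds being broken. At the transition state the carbon-oxygen bond was expected to be stretched far, and the hydrogen was expected to be only partly moved from C2 toward S8. The forecaster concluded that these two motions would balance, and that the saddle point would sit roughly midway along the path.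

Let us take the height of the climb next, and here energies are given in electronic energy at ωB97M-V/def2-TZVP//B3LYP-D3(BJ)/def2-SVP in the gas phase, unless something else is named, and a barrier is counted from the reactant at its lowest located minimum. On the geometries optimised at B3LYP-D3(BJ)/def2-SVP, the saddle point's and those of the minima on both sides, the barrier in electronic energy above the reactant at its lowest located minimum in the gas phase comes to 28.7 kcal/mol at B3LYP-D3(BJ)/def2-SVP, 28.9 kcal/mol at B3LYP-D3(BJ)/6-31G(d), 31.3 kcal/mol at ωB97X-D/6-311+G(d,p), 32.7 kcal/mol at ωB97X-D/def2-TZVP and 34.7 kcal/mol at ωB97M-V/def2-TZVP. The blind forecast of 31.0 kcal/mol for the barrier in electronic energy above the reactant at its lowest located minimum at ωB97M-V/def2-TZVP//B3LYP-D3(BJ)/def2-SVP in the gas phase came out 3.7 kcal/mol too low.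

The step as a whole comes with a reaction energy in electronic energy between the separate, relaxed molecules of the two sides at ωB97M-V/def2-TZVP//B3LYP-D3(BJ)/def2-SVP in the gas phase that comes to 14.4 kcal/mol.

Continuum models of two solvents bear on the same climb. Going from the gas phase to a conductor-like polarizable continuum model of toluene at B3LYP-D3(BJ)/def2-SVP, in electronic energy, lowers the barrier, counted from the reactant at its lowest located minimum, by 2.4 kcal/mol. Going from the gas phase to a conductor-like polarizable continuum model of acetonitrile at B3LYP-D3(BJ)/def2-SVP, in electronic energy, lowers the barrier, counted from the reactant at its lowest located minimum, by 4.6 kcal/mol.

Now go back to the geometry, one bond at a time, and start with the bond to the ring carbon. The optimised structures take it from C9-O7 at 1.48 Å at the reactant end of the path to C9-O7 at 2.33 Å at the transition state. The forecast of 2.05 Å for C9-O7 came out 0.28 Å too short.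

The methyl group is the next place to look, where the calculation has H2-C2 at 1.10 Å at the reactant end of the path and H2-C2 at 1.19 Å at the transition state. The forecast of 1.32 Å for H2-C2 came out 0.13 Å too long.

The sulfur end of the transfer closes the set of lengths, with H2-S8 at 1.95 Å and H2-S8 at 1.36 Å at the product end of the path.

Lengths of different bonds are hard to compare, so we need a common measure of how far each has come. Here by bond order is meant the Wiberg bond order in the IAO basis, by charge the IAO charge, at B3LYP-D3(BJ)/def2-SVP. The saddle point has a C9-O7 bond order of 0.16 at the transition state, an H2-C2 bond order of 0.67 and an H2-S8 bond order of 0.23. Its other three changing bonds stand at a C2-C9 bond order of 1.27, an O7-C6 bond order of 1.55 and a C6-S8 bond order of 1.30.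

Set those against the two ends of the path. C9-O7 stands at 81% of its change in bond order, and H2-C2 stands at 30% of its change in bond order. H2-S8 stands at 24% of its change in bond order. The path runs in two stages through a single transition state, with no minimum between them. Along the path H2-C2 lags behind C9-O7. The calculation assigns a synchronicity of 0.60 at the transition state. The three forming and breaking bonds have made 45% of their change in bond order on average at the transition state.

Where, then, does the saddle point stand on the path? The blind forecast that the transition state would be central holds: the saddle point is central.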